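Which bonds have to be made and broken here? Read the atom labels across the arrow: `COc1ccc([Se@@:8]([CH2:5][CH3:7])=[O:3])cc1>>[CH2:7]=[CH2:5].COc1ccc([Se:8][OH:3])cc1`. As drawn, from left to right, this step is a selenoxide syn elimination. You can name the changes straight from those labels: H7-O3 forms, H7-C7 breaks, C5-Se8 breaks, C7-C5 rises to a double bond, and Se8-O3 drops to a single bond. That gives you one new bond, two bonds lost and two bonds that change their order.

What is the starting molecule? Look at Se8 and you find three groups as drawn: O3 by a double bond, an ethyl group through C5, and a benzene ring. That ring carries a methoxy group para to Se8, and neither the ring nor the methoxy group holds a reacting atom. The drawing also marks Se8 as a stereocentre.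

Where does H7 sit in the reactant? It sits on C7, the methyl end of the ethyl group, beside two further hydrogens. C5 is the methylene end, with two hydrogens of its own, and it links C7 to Se8. Trace the labels and you have a chain of five reacting atoms: O3, Se8, C5, C7, H7. The two ends of that chain, O3 and H7, share no bond in the reactant.

What do you have on the right of the arrow? You have two molecules. One is ethene, with the new double bond between C7 and C5 and two hydrogens on each carbon. In the other, O3 bears the former H7 and is drawn with a single bond to Se8, which keeps its benzene ring and has lost its stereo mark.

In this class one molecule passes through the saddle point; level, geometries and harmonic frequencies: B3LYP-D3(BJ)/def2-SVP, gas phase; both barriers count from the reactant at its lowest located minimum. Vibrations keep half a quantum each even at absolute zero: the zero-point energy; its change on the way to the saddle point goes into the barrier. The barrier goes from 19.4 kcal/mol in electronic energy to 16.0 kcal/mol with zero-point energy: by -3.4 kcal/mol. Four in five of 69 counted reactions of the class show a correction from -3.9 kcal/mol to -3.3 kcal/mol, median -3.6 kcal/mol. Among these reactions a correction of -3.6 kcal/mol brought the electronic barrier to the one with zero-point energy, within a margin of 0.3 kcal/mol, in at least four cases in five. Here: 19.4 kcal/mol less 3.6 kcal/mol leaves 15.8 kcal/mol, against 16.0 kcal/mol computed: 0.2 kcal/mol apart, inside the margin. On the same geometries the more reliable ωB97M-V/def2-TZVP gives this step an electronic barrier of 27.2 kcal/mol.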